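How high is the barrier when an aryl ring turns about the bond that ties it to an indazole? The case in hand is this molecule: `c1c(c(C(n2[n:7][c:2]([c:3]3c2cccc3[F:5])-[c:6]2[cH:9]cc(c[c:4]2[Cl:8])C(=O)O)=O)c(Cl)cc1)C(F)(F)F`. The coordinates and energies were computed with OrbMol v2, which is a neural network potential. The drawing holds an indazole whose unlabelled ring nitrogen carries a benzoyl group, and that benzoyl ring bears a chlorine and a trifluoromethyl group on the carbons flanking its carbonyl. At C2 the indazole is bonded to C6 of a benzene ring, and a carboxylic acid stands opposite C6 on that ring. Start and end are drawn alike, and along the path every bond stays in place. What happens here is a biaryl-type turn through the plane. The moving part is C2-C6, with the indazole at its C2 end and the benzoic acid ring at its C6 end. Around C2-C6, C3 belongs to a fused ring, N7 is bare, C4 bears a chlorine and C9 bears a hydrogen. The fluorine F5 sits on the carbon bonded to C3, which places it on the side of the indazole that faces the turning ring.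

The drawing leaves several matters open. Which atoms face each other when the rings pass through a common plane? What angle separates the rings at each stage of the path? How near do F5 and H9 come, and N7 and Cl8? Does the angle at C2 open, and does the length of C2-C6 change? What does the turn cost in electronic energy and in free energy, and where does the end lie against the start?

The geometry comes first, read along the path. In the flat form C3 lines up with C9, and N7 with C4. At the outset the twist of one ring against the other is about 55°, at the top 0°, at the finish about 55°. At the top the dihedral angle C3-C2-C6-C4 comes to 180°. At the top, where C3 meets C9, F5···H9 is down to 1.93 Å. At the top, where N7 meets C4, N7···Cl8 is down to 2.82 Å. The angle N7-C2-C6 goes from 121° through 118° at the top to 121°. C2-C6 stays at 1.48 Å throughout.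

The energies follow from the same path. Barriers count from the starting minimum, in gas-phase electronic energy, unless said otherwise. The turn crosses a saddle point 5.9 kcal/mol above the start in electronic energy and carries 6.8 kcal/mol as the free energy of activation at 298 K (low modes treated after Grimme). The barrier belongs to a single initial conformer. The end lies at 0.3 kcal/mol in electronic energy against the start, which counts as level. The potential was built to copy ωB97M-V in def2-TZVPD. In free energy at 298 K the end lies at 0.2 kcal/mol against the start. Only this passage was computed, not the one that brings C3 past C4.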